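`C[C:1](C)=[S+:9][O-:3].FC(F)C[C:5]#[CH:8]`

Notes to self on what "the barrier" means for a single saddle point.

The ring to keep in view has five atoms: C1, S9 and O3 from `CC(C)=[S+][O-]`, and C5 and C8 from `C#CCC(F)F`. Written out with labels on the atoms that matter, the reaction is `C[C:1](C)=[S+:9][O-:3].FC(F)C[C:5]#[CH:8]>>C[C:1]1(C)[S:9][O:3][C:5](CC(F)F)=[CH:8]1`. Reading the drawing on the left: C1 holds two methyl groups, S9 carries the formal plus charge and O3 the formal minus charge. C5 bears the difluoroethyl chain and C8 carries a hydrogen. Two bonds form, C1-C8 and O3-C5, so the ring closes. C1-S9 drops to a single bond. C8-C5 is drawn triple on the left and double on the right. In `CC1(C)C=C(CC(F)F)OS1` the formal charges are gone.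

As drawn, from left to right, this step is a 1,3-dipolar cycloaddition of a sulfine (a thiocarbonyl oxide) to an alkyne.

So what do I write down when someone asks how high the barrier of this step is? Which kind of energy, counted from where, and with which method? How far apart do the possible answers sit?

Convention for these notes: what follows is electronic energy at ωB97M-V/def2-TZVP on geometries from B3LYP-D3(BJ)/def2-SVP in the gas phase, with each barrier counted from the separated molecules, wherever nothing else is named. The saddle point comes with a 21.3 kcal/mol barrier in electronic energy above the separated molecules at ωB97M-V/def2-TZVP//B3LYP-D3(BJ)/def2-SVP in the gas phase.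

Same saddle point, same geometries: what happens when the method for the energy is swapped? Side by side, one set of structures, the saddle point and the minima on both sides as optimised at B3LYP-D3(BJ)/def2-SVP, gives a barrier in electronic energy above the separated molecules in the gas phase of 10.8 kcal/mol at B3LYP-D3(BJ)/def2-SVP, 19.5 kcal/mol at B3LYP-D3(BJ)/def2-TZVP, 18.5 kcal/mol at PBE0-D3(BJ)/def2-TZVP, 24.4 kcal/mol at ωB97X-D/def2-TZVP and 21.3 kcal/mol at ωB97M-V/def2-TZVP.

Next come the shifts, each taken against the method that produced the geometries. From B3LYP-D3(BJ)/def2-SVP to B3LYP-D3(BJ)/def2-TZVP//B3LYP-D3(BJ)/def2-SVP the barrier, counted from the separated molecules, rises by 8.7 kcal/mol; both barriers are in electronic energy in the gas phase. For the second comparison, from B3LYP-D3(BJ)/def2-SVP to PBE0-D3(BJ)/def2-TZVP//B3LYP-D3(BJ)/def2-SVP the barrier, counted from the separated molecules, rises by 7.7 kcal/mol; both barriers are in electronic energy in the gas phase. And for the third, from B3LYP-D3(BJ)/def2-SVP to ωB97X-D/def2-TZVP//B3LYP-D3(BJ)/def2-SVP the barrier, counted from the separated molecules, rises by 13.6 kcal/mol; both barriers are in electronic energy in the gas phase.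

The last thing I vary is the medium, with two continuum models for each of two solvents. In the calculation, for the first solvent, at B3LYP-D3(BJ)/def2-SVP, in electronic energy, a conductor-like polarizable continuum model of acetonitrile in place of the gas phase raises the barrier, counted from the separated molecules, by 4.3 kcal/mol. With its second model, at B3LYP-D3(BJ)/def2-SVP, in electronic energy, the SMD (solvation model based on density) continuum model of acetonitrile in place of the gas phase raises the barrier, counted from the separated molecules, by 3.8 kcal/mol. Turning to the other solvent, at B3LYP-D3(BJ)/def2-SVP, in electronic energy, a conductor-like polarizable continuum model of toluene in place of the gas phase raises the barrier, counted from the separated molecules, by 2.3 kcal/mol. Again with the second model, at B3LYP-D3(BJ)/def2-SVP, in electronic energy, the SMD (solvation model based on density) continuum model of toluene in place of the gas phase raises the barrier, counted from the separated molecules, by 2.2 kcal/mol.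

That leaves the far side of the saddle point, where the ring stands closed in the drawn product. The step carries a reaction energy of -51.4 kcal/mol in electronic energy between the minima at the two ends of the path at B3LYP-D3(BJ)/def2-SVP in the gas phase. The path has a reaction energy of -43.9 kcal/mol in electronic energy between the minima at the two ends of the path at ωB97M-V/def2-TZVP//B3LYP-D3(BJ)/def2-SVP in the gas phase.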